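What does this step do to its two molecules, and how far does its barrier depend on the kind of calculation?

Let us begin with the groups that sit on the reacting atoms, as the reaction draws them: `C/[CH:8]=[N+:9](/C)[O-:3].C/[N:1]=[CH:6]/CC(F)F>>C[C@@H:8]1[N:9](C)[O:3][C@H:6](CC(F)F)[N:1]1C`. As drawn, from left to right, this step is a 1,3-dipolar cycloaddition of a nitrone to an imine.

The nitrone is `C/[CH:8]=[N+:9](/C)[O-:3]`. Its carbon C8 carries a methyl group and one hydrogen, and a double bond joins it to N9. N9 carries a second methyl group and the formal positive charge. It is also bonded to O3, which carries the formal negative charge.

The imine is `C/[N:1]=[CH:6]/CC(F)F`. Its nitrogen N1 carries a methyl group, and a double bond joins it to C6. C6 carries one hydrogen and a two-carbon chain: a methylene group comes next to C6, and the end carbon of the chain bears two fluorine atoms and one hydrogen. Neither fluorine atom stands on a reacting atom.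

Two bonds form, and each joins an atom of one molecule to an atom of the other. C8-N1 forms between the nitrone carbon and the imine nitrogen. O3-C6 forms between the nitrone oxygen and the imine carbon. C8-N9 drops to a single bond, and N1-C6 drops to a single bond.

The product, `C[C@@H:8]1[N:9](C)[O:3][C@H:6](CC(F)F)[N:1]1C`, holds a new five-membered ring made of C8, N9, O3, C6 and N1, and both formal charges are gone. The ring carbons C8 and C6 each bear one hydrogen and their carbon substituent, and both are stereocentres as drawn.

Electronic energies in the gas phase, barriers from the separated molecules; both levels on geometries from B3LYP-D3(BJ)/def2-SVP. Between B3LYP-D3(BJ)/def2-SVP and ωB97M-V/def2-TZVP this step's barrier moves by +5.3 kcal/mol: from 6.2 kcal/mol to 11.5 kcal/mol. Eight of ten of the 56 steps of its class computed alike show a move between +2.1 kcal/mol and +4.5 kcal/mol, with a median of +3.3 kcal/mol: this step lies over the upper end of that span. Add the class's median to a barrier at B3LYP-D3(BJ)/def2-SVP: in eight of ten or more of these steps the sum lay within 1.2 kcal/mol of the barrier at ωB97M-V/def2-TZVP; on a next step of the class allow for as much. This step's own sum, 9.5 kcal/mol, misses its barrier at ωB97M-V/def2-TZVP by 2.0 kcal/mol: more than the allowance; with nothing added the two barriers lie 5.3 kcal/mol apart; this step is one of the 56 steps counted.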